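The bonds to be made in `C[N-:3][N+:8]#[C:7]C(F)(F)F.OC[C:9]#[CH:5]>>C[n:3]1[n:8][c:7](C(F)(F)F)[c:9](CO)[cH:5]1` are C7-C9 and N3-C5. None has to be broken outright: N3-N8, C7-N8 and C9-C5 all remain as links between the same atoms.

As drawn, from left to right, this step is a 1,3-dipolar cycloaddition of a nitrile imine to an alkyne.

What does the nitrile imine bring to the step? Its reacting part is a chain of three atoms, N3, N8 and C7. N3 carries a methyl group and the formal negative charge. N8 carries the formal positive charge and has no substituent; a single bond as drawn ties it to N3 and a triple bond as drawn ties it to C7. C7 has N8 on one side and the trifluoromethyl group on the other.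

What does the alkyne bring? It offers two carbons, joined by the triple bond C9-C5. C5 is the terminal carbon and carries one hydrogen. C9 carries the hydroxymethyl group, a methylene carbon with a hydroxyl group on it.

Which end meets which? As drawn, the carbon with the trifluoromethyl group, C7, bonds to the carbon with the hydroxymethyl group, C9. The nitrogen with the methyl group, N3, bonds to the terminal carbon, C5.

What stands at the saddle point? There N3, N8, C7, C9 and C5, the reacting atoms, form a ring of five atoms.

What is new in the product? It is a neutral pyrazole, a five-membered ring closed by the new bonds C7-C9 and N3-C5, with no formal charges left. N3 bears the methyl group, C7 the trifluoromethyl group, C9 the hydroxymethyl group and C5 its hydrogen.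

Counted from the separated molecules; in this class two molecules meet at the saddle point; all at B3LYP-D3(BJ)/def2-SVP in the gas phase, the geometries and harmonic frequencies too. The energy that vibrations keep at absolute zero, the zero-point energy, differs between starting point and saddle point: that difference is added. A correction of +0.7 kcal/mol leads from 2.5 kcal/mol in electronic energy to 3.2 kcal/mol with zero-point energy. In the 108 reactions counted for this class the median correction is +0.8 kcal/mol, four in five from +0.5 kcal/mol to +1.1 kcal/mol. Adding 0.8 kcal/mol to the electronic barrier of each of these reactions gave the one with zero-point energy to within 0.3 kcal/mol in at least four cases in five: the margin to keep. 2.5 kcal/mol plus 0.8 kcal/mol makes 3.3 kcal/mol; computed: 3.2 kcal/mol; the gap, 0.1 kcal/mol, lies inside the margin.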